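A: Look at what is drawn. The reactant `c1n[n:6][c:3]([O:5][CH3:8])o1` is a five-membered ring with one oxygen and two nitrogens in it. C3 is a ring carbon, bonded to the ring oxygen, to the ring nitrogen N6 and to the exocyclic oxygen O5. O5 carries the methyl carbon C8.

B: And the product?

A: In `c1n[n:6]([CH3:8])[c:3](=[O:5])o1` the methyl group sits on N6, and O5 is a carbonyl oxygen on C3. Between the two drawings, C8-O5 breaks and C8-N6 forms. C3-O5 rises to a double bond.

B: O5 and N6 are both bonded to C3. What does that make of the reacting atoms?

A: C8, O5, C3 and N6 form a ring of four atoms at the transition state. The methyl carbon has to reach both heteroatoms on the same carbon.

B: What would one say from the structures alone?

A: A forecaster who saw only the drawings expected a very difficult shift. The forecaster reasoned that a methyl carbon has no lone pair and no p orbital to support a bridge between two centres. It reasoned that the distance between O5 and N6 would be fixed by the ring. The forecaster thought the product should be the more stable side, and it reasoned that this would pull the transition state somewhat toward the reactant.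

B: And for the two partial bonds?

A: The forecaster expected both to be long, with the forming contact to nitrogen expected to be the longer of the two. In bond order, the forecaster expected the breaking bond to be the more advanced.

B: Then the geometry. What are the reference lengths?

A: The calculation gives C8-O5 at 1.43 Å in the reactant as the data set optimised it, and C8-N6 at 1.44 Å in the product as the data set optimised it.

B: And at the saddle point?

A: There the calculation gives C8-O5 at 2.14 Å and C8-N6 at 2.21 Å at the transition state. On the breaking bond: the forecast of 1.92 Å for C8-O5 is 0.22 Å shorter than the calculated value. On the forming bond: the forecast of 2.05 Å for C8-N6 is 0.16 Å shorter than the calculated value.

B: Lengths of two different kinds of bond are awkward to set side by side. Is there a common scale?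

A: Yes; bond orders are Wiberg bond orders in the IAO basis and charges are IAO charges, at B3LYP-D3(BJ)/def2-SVP on the data set's geometries. The saddle point shows C8-O5 with a bond order of 0.36 at the transition state and C8-N6 with a bond order of 0.39. On how far each has come: C8-O5 has made 61% of its change in bond order, and C8-N6 has made 39% of its change in bond order.

B: Which of the two has changed by the greater share, then?

A: On the two changing bonds: the blind forecast that C8-O5 would be further along than C8-N6 at the transition state holds: C8-O5 is further along than C8-N6 at the transition state. For the pair, the two forming and breaking bonds have made 50% of their change in bond order on average at the transition state, and the saddle point is central.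

B: What about the two bonds at C3 that close the four-membered ring?

A: The calculation gives C3-O5 with a bond order of 1.40 at the transition state and N6-C3 with a bond order of 1.38.

B: Does charge collect on the oxygen that gives up the methyl group?

A: The calculation gives O5 with a charge of -0.30 e in the reactant as the data set optimised it, against O5 with a charge of -0.46 e at the transition state. For the methyl carbon it gives C8 with a charge of -0.18 e in the reactant as the data set optimised it, against C8 with a charge of -0.17 e at the transition state.

B: Is the stationary point a proper saddle?

A: It has a single imaginary frequency of 620i cm-1.

B: Now the energies. What is the convention?

A: Throughout, unless something else is named, an energy here is an electronic energy with zero-point energy at ωB97X-D3/def2-TZVP in the gas phase, and a barrier is counted from the reactant as the data set optimised it. The data set of Grambow, Pattanaik and Green gives the geometries and the energies at ωB97X-D3/def2-TZVP; ours, on these geometries, are the bond orders, the charges and any energy named at B3LYP-D3(BJ)/def2-SVP; for the saddle point the set checked that the motion of the imaginary mode fits the bonds that change, and it reports no path followed down from it. The data set lists this step in the opposite direction: the side told here as the reactant is the one that it lists as the product, and the barrier told here is counted from the data set's own energies of the saddle point and of that side.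

B: How high is the climb?

A: The calculation gives a 60.5 kcal/mol barrier in electronic energy with zero-point energy at ωB97X-D3/def2-TZVP in the gas phase (above the reactant as the data set optimised it). On the barrier: the blind forecast of 58.0 kcal/mol for the barrier in electronic energy with zero-point energy at ωB97X-D3/def2-TZVP in the gas phase (above the reactant as the data set optimised it) lies 2.5 kcal/mol under the calculated value.

B: How do the two sides compare?

A: The calculation gives a -24.2 kcal/mol reaction energy in electronic energy with zero-point energy at ωB97X-D3/def2-TZVP in the gas phase (between the two sides as the data set optimised them).

B: And the way back?

A: For the back reaction the calculation gives an 84.7 kcal/mol reverse barrier in electronic energy with zero-point energy at ωB97X-D3/def2-TZVP in the gas phase (above the product as the data set optimised it).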